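Which groups sit on or next to the reacting atoms of `C/[N:8]=[CH:3]/[C:5](C(F)(F)F)=[N+:7]=[N-:2]>>C[n:8]1[cH:3][c:5](C(F)(F)F)[n:7][n:2]1`?

As drawn, from left to right, this step is a ring closure of an alpha-diazoimine to a 1,2,3-triazole.

On the left, N8 is the imine nitrogen and carries a methyl group. C3 is the imine carbon and carries one hydrogen. C5, its neighbour, is the diazo carbon and carries the trifluoromethyl group. N7 is the central nitrogen of the diazo unit, with a formal positive charge, and N2 is the terminal nitrogen, with a formal negative charge.

What is the molecule on the right? It is `C[n:8]1[cH:3][c:5](C(F)(F)F)[n:7][n:2]1`, a five-membered ring of three nitrogen atoms and two carbon atoms. Neither N7 nor N2 carries a formal charge on this side.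

Which bond is new, and which is gone? One bond forms: N8-N2 closes the ring, and the imine nitrogen is now joined to the terminal nitrogen of the diazo unit. No bond breaks as drawn.

What becomes of the old imine bond and of its neighbour? With the ring written in localised bonds, N8-C3 drops to a single bond. C3-C5, drawn single on the left, gains double-bond character, and C5-N7 drops to a single bond.

The level is B3LYP-D3(BJ)/def2-SVP in the gas phase, for geometries and harmonic frequencies too; throughout this class one molecule becomes another; each reaction energy is the difference between the reactant and the product, each at its lowest located minimum: what the product side has, less what the reactant side has.

This step's reaction energy: -23.7 kcal/mol in electronic energy, -21.6 kcal/mol with zero-point energy; the correction is +2.1 kcal/mol.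

Every vibration keeps some energy even at absolute zero, its zero-point energy; as many molecules leave as entered, and what changes is how stiff the vibrations are.

Over all 14,077 computed steps in which one molecule becomes another, whatever their class, none larger than 26 non-hydrogen atoms, the corrections have their median at 0.0 kcal/mol; -0.9 kcal/mol to +1.8 kcal/mol holds four in five; where no class is known, nothing is added to the electronic reaction energy; keep a margin of 1.8 kcal/mol.

Counting this class alone, 92 steps give a median correction of +2.1 kcal/mol, four in five between +1.8 kcal/mol and +2.5 kcal/mol; this step's own correction lies inside that range.

To estimate the reaction energy with zero-point energy of a further step of this class, add 2.1 kcal/mol to its electronic reaction energy and allow 0.4 kcal/mol, that range's farthest reach from its median; a margin here is on the correction alone, not on the reaction energy's own accuracy.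

Here the rule by the count of molecules leaves -23.7 kcal/mol as it stands, and the calculation gives -21.6 kcal/mol: a gap of 2.1 kcal/mol, outside that rule's margin of 1.8 kcal/mol.

With the class's median, -23.7 kcal/mol plus 2.1 kcal/mol, the estimate for this step, -21.6 kcal/mol, meets the computed value to the tenth; here the class's rule comes nearer.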